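`C[SiH:6](C)[CH2:3]/[CH:7]=[CH:2]/c1ccccc1>>C[SiH:6](C)[C@@H:2](c1ccccc1)[CH:7]=[CH2:3]`

`CC(C)(C)/[CH:2]=[CH:7]/[CH2:3][SiH:6](C)C>>CC(C)(C)[C@H:2]([SiH:6](C)C)[CH:7]=[CH2:3]`

Each of the two reactions drawn here, read from left to right, is a 1,3-silyl shift of an allylsilane.

The single change between the two structures is the group on C2: the phenyl member carries a phenyl ring at that atom, the tert-butyl member a tert-butyl group. The rest of the drawing is common to both reactants. Each is an open-chain alkene with a dimethylsilyl group, its silicon Si6 bearing two methyl groups and one hydrogen, attached to the methylene carbon C3. C3 is joined to C7, and C7 is double-bonded to C2. In both members, Si6-C3 breaks and Si6-C2 forms. C7-C2 drops to a single bond, and C3-C7 rises to a double bond. The two methyl groups and the hydrogen stay on Si6. The varied group stands directly on a reacting atom: C2 is the carbon that takes up silicon, and the group remains bonded to it. Each product has a terminal vinyl group, made up of C7 and the methylene end C3, on C2. In each product, C2 carries four different substituents: hydrogen, the dimethylsilyl group, the vinyl group and the varied group.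

A gap is called only where it is larger than 1.0 kcal/mol; both media use one set of geometries, optimised in the gas phase; both members' barriers are counted from the reactant at its lowest located minimum; the numbers compared are electronic energies at B3LYP-D3(BJ)/def2-SVP. For the phenyl member the barrier in the gas phase is 48.3 kcal/mol, for the tert-butyl member it is 52.1 kcal/mol; the phenyl member's is the lower by 3.8 kcal/mol. The barriers in a conductor-like polarizable continuum model of acetonitrile are 46.9 kcal/mol for the phenyl member and 51.6 kcal/mol for the tert-butyl member; between the two lies a gap of 4.7 kcal/mol, the phenyl member being the lower. With the change of medium the phenyl member's barrier moves by -1.4 kcal/mol and the tert-butyl member's by -0.5 kcal/mol; the tert-butyl member's barrier less the phenyl member's makes a gap of +3.8 kcal/mol before the change and of +4.7 kcal/mol after, a move of 0.9 kcal/mol. For the 257 pairs counted in this class, which 198 reactions make up, the median size of a barrier's move is 1.1 kcal/mol, that of a gap's move 0.3 kcal/mol; 0.9 kcal/mol or less is the move of eight gaps in ten; the order that is called in the gas phase, in 166 pairs, stands in the conductor-like model of acetonitrile in 160, is turned round in none and is too close to call in 6; this pair is one of those counted. Should a further pair of this class come up, take the gap in the gas phase as the estimate of the gap in the conductor-like model of acetonitrile, usually to within 0.9 kcal/mol; against a gap's 0.3 kcal/mol, a barrier's own median move is 1.1 kcal/mol: twice as much or more; what is counted is what the change of medium does to a pair's gap, not the error of the continuum model. With 0.9 kcal/mol, the move of this pair's gap lies within the allowance of 0.9 kcal/mol; the pair's order holds: the phenyl member has the lower barrier in the gas phase and in the conductor-like model of acetonitrile.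

How often such an estimate holds was counted on some computed cases of the class; for further cases it may hold less often.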